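On the left of `C[C@H](C1CC1)[c:1]1[n:7][s:4][c:8](=O)[o:2]1>>C[C@H](C1CC1)[C:1]#[N+:7][S-:4].O=[C:8]=[O:2]`, C1 carries a carbon that bears a methyl group, a cyclopropyl group and a hydrogen, and C8 carries a carbonyl oxygen outside the ring. C1 and C8 are linked through O2 on one side and through N7 and S4 on the other, which closes a five-membered ring. The step drawn here, read from left to right, is a loss of carbon dioxide from a 1,3,4-oxathiazol-2-one to a nitrile sulfide. Two bonds break, C1-O2 and S4-C8. C8-O2 gains double-bond character, and with the carbonyl oxygen on C8 it makes up carbon dioxide. C1-N7 stands as a triple bond on the right, where N7 carries a formal positive charge and S4 a formal negative charge. The substituent on C1 stays attached on both sides of the arrow.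

The saddle point and the minima on both sides were optimised at B3LYP-D3(BJ)/def2-SVP; each other level is a single point on those geometries. How high is the barrier to this bond change at each level? How far apart do the levels place it? And what reaction energy does each level give for the two separate products? What follows is electronic energy at B3LYP-D3(BJ)/def2-SVP in the gas phase wherever nothing else is named, with each barrier counted from the reactant at its lowest located minimum.

Two single-point levels stand beside the geometry's own level, and each is taken here against it, shifts ahead of barriers. Set against B3LYP-D3(BJ)/def2-SVP, B3LYP/def2-SVP//B3LYP-D3(BJ)/def2-SVP moves the barrier, counted from the reactant at its lowest located minimum, by 0.2 kcal/mol, which counts as about the same, both in electronic energy in the gas phase. The second single point brings another functional and another basis set. Set against B3LYP-D3(BJ)/def2-SVP, ωB97X-D/6-311+G(d,p)//B3LYP-D3(BJ)/def2-SVP raises the barrier, counted from the reactant at its lowest located minimum, by 3.5 kcal/mol, both in electronic energy in the gas phase. The barriers themselves come next, in the same order of levels. On the geometries optimised at B3LYP-D3(BJ)/def2-SVP, the saddle point's and those of the minima on both sides, the barrier in electronic energy above the reactant at its lowest located minimum in the gas phase comes to 32.5 kcal/mol at B3LYP-D3(BJ)/def2-SVP, 32.8 kcal/mol at B3LYP/def2-SVP and 36.0 kcal/mol at ωB97X-D/6-311+G(d,p).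

Now the reaction energies, with the nitrile sulfide and carbon dioxide on the right of the arrow. For this pair the calculation finds a 16.1 kcal/mol reaction energy in electronic energy between the separate, relaxed molecules of the two sides at B3LYP-D3(BJ)/def2-SVP in the gas phase. Next comes an 11.9 kcal/mol reaction energy in electronic energy between the separate, relaxed molecules of the two sides at B3LYP/def2-SVP//B3LYP-D3(BJ)/def2-SVP in the gas phase. The third level yields a 15.6 kcal/mol reaction energy in electronic energy between the separate, relaxed molecules of the two sides at ωB97X-D/6-311+G(d,p)//B3LYP-D3(BJ)/def2-SVP in the gas phase.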